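`FC(F)(F)[C:8]#[N+:4][O-:7].O=[N+]([O-])/[CH:1]=[CH:3]/C1CC1`

Five atoms carry the whole change: C8, N4 and O7 of `FC(F)(F)[C:8]#[N+:4][O-:7]`, and C1 and C3 of `O=[N+]([O-])/[CH:1]=[CH:3]/C1CC1`. At the saddle point these reacting atoms form a ring of five.

What do the drawn structures demand? In the first molecule a trifluoromethyl group sits on C8, N4 bears a formal positive charge and O7 a formal negative one. In the second, C1 holds the nitro group and C3 the cyclopropyl group. C8-C1 forms and O7-C3 forms. C8-N4, drawn triple, becomes the double bond of the product, and C1-C3 drops to a single bond. The result is `O=[N+]([O-])[C@@H:1]1[C:8](C(F)(F)F)=[N:4][O:7][C@H:3]1C1CC1`, in which the nitro-bearing carbon stands next to the carbon with the trifluoromethyl group, and the oxygen is attached to the carbon with the cyclopropyl group.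

How high is the saddle point, and from where is it counted? A convention has to be fixed for that: the level is B3LYP-D3(BJ)/def2-SVP in the gas phase and the energies are given in electronic energy, unless something else is named; a barrier is counted from the separated molecules. The saddle point and the minima on both sides were optimised at that level, and every other level is a single point on those structures.

What does the geometry's own level say of the step? The climb comes out as a 7.3 kcal/mol barrier in electronic energy above the separated molecules at B3LYP-D3(BJ)/def2-SVP in the gas phase. For the two sides of the equation the computation yields a reaction energy in electronic energy between the separate, relaxed molecules of the two sides at B3LYP-D3(BJ)/def2-SVP in the gas phase that comes to -43.9 kcal/mol.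

What does the second basis set with the same method give? The calculation finds a 6.0 kcal/mol barrier in electronic energy above the separated molecules at B3LYP-D3(BJ)/6-31G(d)//B3LYP-D3(BJ)/def2-SVP in the gas phase. As for the shift, in electronic energy in the gas phase, the change from B3LYP-D3(BJ)/def2-SVP to B3LYP-D3(BJ)/6-31G(d)//B3LYP-D3(BJ)/def2-SVP lowers the barrier, counted from the separated molecules, by 1.2 kcal/mol. Beside it stands a reaction energy in electronic energy between the separate, relaxed molecules of the two sides at B3LYP-D3(BJ)/6-31G(d)//B3LYP-D3(BJ)/def2-SVP in the gas phase that comes to -46.7 kcal/mol.

And the remaining level, with another method and another basis set? Here the product side is reached with a reaction energy in electronic energy between the separate, relaxed molecules of the two sides at M06-2X/def2-TZVP//B3LYP-D3(BJ)/def2-SVP in the gas phase that comes to -46.7 kcal/mol. The saddle point now corresponds to a 15.3 kcal/mol barrier in electronic energy above the separated molecules at M06-2X/def2-TZVP//B3LYP-D3(BJ)/def2-SVP in the gas phase. Set against the geometry's own level, in electronic energy in the gas phase, the change from B3LYP-D3(BJ)/def2-SVP to M06-2X/def2-TZVP//B3LYP-D3(BJ)/def2-SVP raises the barrier, counted from the separated molecules, by 8.0 kcal/mol.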